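The bonds to be made and broken can be read from `CO[C:3]1=[C:5](OC)[C@H:4]([Si](C)(C)C)[C:2]1=O>>CO[C:3](/[C:5](OC)=[CH:4]/[Si](C)(C)C)=[C:2]=O`. C2-C4 breaks, and no pair of atoms that stands apart in the reactant gets a new bond. C2-C3 rises to a double bond. C5-C4 rises to a double bond. C3-C5 drops to a single bond. On the left, C2, C3, C5 and C4 make up a four-membered ring: C2 carries the carbonyl oxygen, C3 and C5 each carry a methoxy group, and C4 carries a hydrogen and the trimethylsilyl group. On the right the ring is gone: C2 is doubly bonded to both the oxygen and C3, and C4 ends the open chain with its hydrogen and its silyl group. The step drawn here, read from left to right, is an electrocyclic ring opening of a cyclobutenone to a vinylketene.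

How high is the saddle point of this step, what energy separates its two sides, and how far do these numbers differ from level to level? The saddle point and the minima on both sides were optimised at one level, B3LYP-D3(BJ)/def2-SVP, and each further level named here is a single point on those geometries. The level is B3LYP-D3(BJ)/def2-SVP in the gas phase and the energies are given in electronic energy, unless something else is named; a barrier is counted from the reactant at its lowest located minimum. For the step as optimised, the calculation has a 25.3 kcal/mol barrier in electronic energy above the reactant at its lowest located minimum at B3LYP-D3(BJ)/def2-SVP in the gas phase. The two sides are separated by a reaction energy in electronic energy between the separate, relaxed molecules of the two sides at B3LYP-D3(BJ)/def2-SVP in the gas phase that comes to 16.2 kcal/mol.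

What does a change of basis set do to these two numbers? The single point with the other basis set yields a 24.8 kcal/mol barrier in electronic energy above the reactant at its lowest located minimum at B3LYP-D3(BJ)/6-31G(d)//B3LYP-D3(BJ)/def2-SVP in the gas phase. The two sides now stand at a reaction energy in electronic energy between the separate, relaxed molecules of the two sides at B3LYP-D3(BJ)/6-31G(d)//B3LYP-D3(BJ)/def2-SVP in the gas phase that comes to 16.2 kcal/mol. In electronic energy in the gas phase, the change from B3LYP-D3(BJ)/def2-SVP to B3LYP-D3(BJ)/6-31G(d)//B3LYP-D3(BJ)/def2-SVP moves the barrier, counted from the reactant at its lowest located minimum, by 0.5 kcal/mol, which counts as about the same.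

What happens when functional and basis set both change? One single point of this kind yields a 28.9 kcal/mol barrier in electronic energy above the reactant at its lowest located minimum at M06-2X/def2-TZVP//B3LYP-D3(BJ)/def2-SVP in the gas phase. For the two sides it has a reaction energy in electronic energy between the separate, relaxed molecules of the two sides at M06-2X/def2-TZVP//B3LYP-D3(BJ)/def2-SVP in the gas phase that comes to 15.5 kcal/mol. In electronic energy in the gas phase, the change from B3LYP-D3(BJ)/def2-SVP to M06-2X/def2-TZVP//B3LYP-D3(BJ)/def2-SVP raises the barrier, counted from the reactant at its lowest located minimum, by 3.6 kcal/mol.

The remaining single point comes with a 27.7 kcal/mol barrier in electronic energy above the reactant at its lowest located minimum at PBE0-D3(BJ)/def2-TZVP//B3LYP-D3(BJ)/def2-SVP in the gas phase. The two sides are separated by a reaction energy in electronic energy between the separate, relaxed molecules of the two sides at PBE0-D3(BJ)/def2-TZVP//B3LYP-D3(BJ)/def2-SVP in the gas phase that comes to 20.2 kcal/mol. In electronic energy in the gas phase, the change from B3LYP-D3(BJ)/def2-SVP to PBE0-D3(BJ)/def2-TZVP//B3LYP-D3(BJ)/def2-SVP raises the barrier, counted from the reactant at its lowest located minimum, by 2.5 kcal/mol.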